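Start with the drawing: `C/[N:2]=[N:1]/[O:5][CH3:7]>>C/[N:2]=[N+:1](/[O-:5])[CH3:7]`. The forecaster pictured C7 bridging O5 and N1 in one tight three-membered transition state. The drawing itself gives this much. On the left C7 sits on O5, O5 sits on N1, and N1 carries a double bond to N2, which bears the other methyl group. On the right C7 sits on N1 beside O5, with a formal positive charge on N1 and a formal negative charge on O5. C7-O5 breaks and C7-N1 forms. The ring at the transition state holds C7, O5 and N1, and N2 lies outside it.

The forecaster reasoned that this methyl group would have no substituent able to stabilize an incipient carbocation or radical. It reasoned that the three-centre arrangement would force the carbon into a flattened, inverted geometry between two electronegative atoms, whose lone pairs should repel each other. The forecaster judged such a shift intrinsically difficult, and it guessed a barrier to match. The forecaster argued that the three-membered geometry would stretch both partial bonds by comparable amounts. The forecaster guessed a length for each of them, with the forming carbon-nitrogen bond a touch longer than the breaking carbon-oxygen bond. It concluded that the transition state should look roughly symmetric, and it judged the position central.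

Now the calculation. A chemist planning this shift asks how high the climb is. Barriers are counted from the minimum at the reactant end of the path; unless something else is named they are given in electronic energy, in the gas phase, at ωB97M-V/def2-TZVP//B3LYP-D3(BJ)/def2-SVP. For the climb itself, the barrier in electronic energy above the minimum at the reactant end of the path in the gas phase, always with the saddle point and the minima on both sides as optimised at B3LYP-D3(BJ)/def2-SVP, comes to 73.0 kcal/mol at B3LYP-D3(BJ)/def2-SVP, 77.5 kcal/mol at M06-2X/def2-TZVP and 74.6 kcal/mol at ωB97M-V/def2-TZVP. The blind forecast of 48.0 kcal/mol for the barrier in electronic energy above the minimum at the reactant end of the path at ωB97M-V/def2-TZVP//B3LYP-D3(BJ)/def2-SVP in the gas phase lies 26.6 kcal/mol under the calculated value. The other end of the path comes in with a reaction energy of 9.4 kcal/mol in electronic energy between the minima at the two ends of the path at ωB97M-V/def2-TZVP//B3LYP-D3(BJ)/def2-SVP in the gas phase.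

What does the saddle point look like? The calculation locates it with a single imaginary frequency of 901i cm-1, and the path runs in one stage. The bond that breaks starts from C7-O5 at 1.42 Å at the reactant end of the path, and the transition state has C7-O5 at 1.94 Å at the transition state. On that distance, the forecast of 1.95 Å for C7-O5 is 0.01 Å longer than the calculated value and counts as a hit. The new bond settles at C7-N1 at 1.50 Å at the product end of the path, and at the transition state the calculation has C7-N1 at 1.87 Å at the transition state. The forecast of 2.05 Å for C7-N1 is 0.18 Å longer than the calculated value.

Lengths are one ruler and bond orders another. Charges are IAO charges and bond orders are Wiberg bond orders in the IAO basis, at B3LYP-D3(BJ)/def2-SVP. The transition state carries a C7-N1 bond order of 0.46 at the transition state and a C7-O5 bond order of 0.36. Outside the migrating methyl group, the structure shows an O5-N1 bond order of 1.27 and an N1-N2 bond order of 1.69. Charge can be followed atom by atom. The oxygen starts with -0.26 e on O5 at the reactant end of the path and then stands with -0.41 e on O5 at the transition state. The nitrogen starts with 0.02 e on N1 at the reactant end of the path and then stands with 0.16 e on N1 at the transition state. The migrating carbon has -0.17 e on C7 at the reactant end of the path and then -0.18 e on C7 at the transition state.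

C7-N1 has covered 49% of the way to its product bond order, and C7-O5 has covered 67% of the way to its product bond order. C7-O5 is further along than C7-N1 at the transition state. On average the two forming and breaking bonds stand at 58% of their change in bond order at the transition state, with a synchronicity of 0.85 at the transition state. As for where the transition state sits along the path, the blind forecast that the transition state would be central holds: the transition state is central.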